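`COB(OC)[C@@H]1C[C@:1]2(C)[N:8]=[CH:9][C@H:7]1[N:6]=[N:4]2`

The drawn reactant is a bicycle with C1 and C7 as bridgeheads, joined by three two-atom links: N4 and N6 with a double bond between them, N8 and C9 with a double bond between them, and a methylene carbon paired with a ring carbon that holds the dimethoxyboryl group. C1 carries a methyl group and is bonded to N4, N8 and the methylene carbon. C7 carries one hydrogen and is bonded to N6, C9 and the carbon with the dimethoxyboryl group, which places the boron substituent next to a reacting atom. The step as drawn is `COB(OC)[C@@H]1C[C@:1]2(C)[N:8]=[CH:9][C@H:7]1[N:6]=[N:4]2>>COB(OC)[C@@H]1C[C:1](C)=[N:8][CH:9]=[CH:7]1.[N:6]#[N:4]`. As drawn, from left to right, this step is a retro-Diels-Alder loss of dinitrogen from the bicyclic adduct of an azine and an alkene. C1-N4 and N6-C7 break, and N4-N6 ends as the triple bond of dinitrogen. C1-N8 rises to a double bond, C7-C9 rises to a double bond, and C9-N8 drops to a single bond. The remaining ring as drawn has six members and keeps the methyl and dimethoxyboryl groups.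

How high is the barrier to this loss of dinitrogen, what reaction energy belongs to it, and how far do these numbers differ from level to level for this one saddle point? The saddle point and the minima on both sides were optimised at B3LYP-D3(BJ)/def2-SVP, and each other level here is a single point on those structures. The setting, unless another is named: electronic energy, B3LYP-D3(BJ)/def2-SVP, the gas phase; a barrier is measured from the reactant at its lowest located minimum. For the bicycle, the calculation finds a 7.8 kcal/mol barrier in electronic energy above the reactant at its lowest located minimum at B3LYP-D3(BJ)/def2-SVP in the gas phase. Between the two sides stands a -31.7 kcal/mol reaction energy in electronic energy between the separate, relaxed molecules of the two sides at B3LYP-D3(BJ)/def2-SVP in the gas phase.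

The first single point uses B3LYP/6-31G(d). It yields a 7.1 kcal/mol barrier in electronic energy above the reactant at its lowest located minimum at B3LYP/6-31G(d)//B3LYP-D3(BJ)/def2-SVP in the gas phase. For the two sides, the result is a -34.6 kcal/mol reaction energy in electronic energy between the separate, relaxed molecules of the two sides at B3LYP/6-31G(d)//B3LYP-D3(BJ)/def2-SVP in the gas phase. Set against the geometry's own level, in electronic energy in the gas phase, the change from B3LYP-D3(BJ)/def2-SVP to B3LYP/6-31G(d)//B3LYP-D3(BJ)/def2-SVP moves the barrier, counted from the reactant at its lowest located minimum, by 0.7 kcal/mol, which counts as about the same.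

Next come M06-2X/6-311+G(d,p) and M06-2X/def2-TZVP, in that sequence. The first of this pair yields a 10.9 kcal/mol barrier in electronic energy above the reactant at its lowest located minimum at M06-2X/6-311+G(d,p)//B3LYP-D3(BJ)/def2-SVP in the gas phase. Its value for the two sides is a -34.4 kcal/mol reaction energy in electronic energy between the separate, relaxed molecules of the two sides at M06-2X/6-311+G(d,p)//B3LYP-D3(BJ)/def2-SVP in the gas phase. In electronic energy in the gas phase, the change from B3LYP-D3(BJ)/def2-SVP to M06-2X/6-311+G(d,p)//B3LYP-D3(BJ)/def2-SVP raises the barrier, counted from the reactant at its lowest located minimum, by 3.1 kcal/mol. The second of the pair yields a 10.5 kcal/mol barrier in electronic energy above the reactant at its lowest located minimum at M06-2X/def2-TZVP//B3LYP-D3(BJ)/def2-SVP in the gas phase. Its counterpart for the two sides is a -36.5 kcal/mol reaction energy in electronic energy between the separate, relaxed molecules of the two sides at M06-2X/def2-TZVP//B3LYP-D3(BJ)/def2-SVP in the gas phase. In electronic energy in the gas phase, the change from B3LYP-D3(BJ)/def2-SVP to M06-2X/def2-TZVP//B3LYP-D3(BJ)/def2-SVP raises the barrier, counted from the reactant at its lowest located minimum, by 2.7 kcal/mol.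

The remaining pair is ωB97X-D/6-311+G(d,p) and ωB97X-D/def2-SVP. The calculation here opens with a 12.0 kcal/mol barrier in electronic energy above the reactant at its lowest located minimum at ωB97X-D/6-311+G(d,p)//B3LYP-D3(BJ)/def2-SVP in the gas phase. The two sides then stand at a -33.0 kcal/mol reaction energy in electronic energy between the separate, relaxed molecules of the two sides at ωB97X-D/6-311+G(d,p)//B3LYP-D3(BJ)/def2-SVP in the gas phase. In electronic energy in the gas phase, the change from B3LYP-D3(BJ)/def2-SVP to ωB97X-D/6-311+G(d,p)//B3LYP-D3(BJ)/def2-SVP raises the barrier, counted from the reactant at its lowest located minimum, by 4.2 kcal/mol. The final single point returns a 12.8 kcal/mol barrier in electronic energy above the reactant at its lowest located minimum at ωB97X-D/def2-SVP//B3LYP-D3(BJ)/def2-SVP in the gas phase. For the two sides it returns a -29.9 kcal/mol reaction energy in electronic energy between the separate, relaxed molecules of the two sides at ωB97X-D/def2-SVP//B3LYP-D3(BJ)/def2-SVP in the gas phase. In electronic energy in the gas phase, the change from B3LYP-D3(BJ)/def2-SVP to ωB97X-D/def2-SVP//B3LYP-D3(BJ)/def2-SVP raises the barrier, counted from the reactant at its lowest located minimum, by 5.0 kcal/mol.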